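`c1[c:8](oc2ccc(cc12)C(N1CCC(CC1)N1c2ccccc2COC1=O)=O)[C@H:2]1[CH2:5][N:6]([C:4]([CH3:3])=O)[CH2:7][CH2:9][CH2:1]1`

The part that moves is the six-membered ring C7-C9-C1-C2-C5-N6, shown here inside the whole molecule: `c1[c:8](oc2ccc(cc12)C(N1CCC(CC1)N1c2ccccc2COC1=O)=O)[C@H:2]1[CH2:5][N:6]([C:4]([CH3:3])=O)[CH2:7][CH2:9][CH2:1]1`. That ring holds one nitrogen, N6, and five carbons. C1, C9, C7 and C5 are methylene groups, and C2 is the one ring carbon with a substituent. The motion is a piperidine ring leaving its chair. Two groups sit on the ring and need watching. C2 carries C8, which belongs to the furan ring of a benzofuran and is bonded to the furan oxygen. N6 carries an acetyl group through C4, which holds the carbonyl oxygen and the methyl carbon C3. The coordinates and energies were obtained with a neural network potential named OrbMol v2. The rest of the molecule lies out along the benzofuran. Its benzene ring bears an amide carbonyl, whose nitrogen belongs to a second piperidine. The carbon opposite that nitrogen carries a cyclic carbamate fused to a benzene ring.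

The drawing leaves several things open. In which chair does the walk start, and where does C8 point in it? Does that chair lie below the other one? What shape does the ring reach at the end of the step? How far does the pucker change along the way? Does N6 stay flat, and does the acetyl group stay in line with it at the top? What does the step cost in each direction?

The potential aims to copy ωB97M-V in def2-TZVPD. Start with the geometry. The chair is the one in which C8 on C2 is axial. Whether this chair is the lower of the two was not computed. The ring sets out as a chair and finishes as a twist-boat. The total pucker of the ring goes from 0.55 Å in the chair to 0.55 Å at the transition state and to 0.75 Å in the twist-boat. The total of the bond angles around N6 goes from about 360° in the chair to 360° in the transition state and to about 360° in the twist-boat. At the saddle point the tilt about C4-N6, counted from flat, comes to about 5°.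

Now the energies. Gas-phase electronic energy is meant, measured from the first minimum. The step from the chair costs a barrier of 8.1 kcal/mol. The path was traced from one starting conformer. Counted from the start, the final form is 3.7 kcal/mol higher. Leaving the twist-boat takes 4.4 kcal/mol for the reverse step. This is the first leg of a ring inversion; the way on to the other chair was not computed.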